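The bonds to make and break in `C[C:2](=O)[C@:8]1(C)[CH:1]=[CH:4][C:5](C)=[CH:9]1>>C[C:2](=O)[C@@H:9]1[C:8](C)=[CH:1][CH:4]=[C:5]1C`: C2-C9 forms, C2-C8 breaks. C2 is the carbonyl carbon of the acetyl group, and everything else in the step is bookkeeping in the ring.

Start with the reactant, `C[C:2](=O)[C@:8]1(C)[CH:1]=[CH:4][C:5](C)=[CH:9]1`. The ring has five carbons, in the order C8, C1, C4, C5, C9, and C9 is joined to C8. C8 is the quaternary ring carbon: it carries the acetyl group and a methyl group besides its two ring neighbours, C1 and C9. C4-C1 and C9-C5 are the double bonds as drawn. C5 carries a second methyl group, and C1, C4 and C9 carry one hydrogen each.

Now walk the acetyl group one atom along the ring, from C8 to its neighbour C9. C2 keeps its oxygen and its methyl group throughout. Take C2 off C8, and C8 has three neighbours left, so it needs a double bond to one of them. C8-C1 rises to a double bond. That claims the valence C1 was using toward C4, and C4-C1 drops to a single bond. C4 now has a valence free toward C5, and C5-C4 rises to a double bond. C5 gives up its double bond to C9: C9-C5 drops to a single bond. C9 has room for one new neighbour, and that neighbour is C2. This is bookkeeping on the drawings, all in the same step.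

The product is `C[C:2](=O)[CH:9]1[C:8](C)=[CH:1][CH:4]=[C:5]1C`. It has the same five-membered ring and still two double bonds, now running C8, C1, C4, C5. The two methyl groups stand on C8 and C5, and the acetyl group stands on C9 beside its hydrogen, the one ring carbon with four single bonds. The stereocentre as drawn is C8 in the reactant; the product has none, since the two ring branches at C9 differ only in their labels.

What does this one step cost?

Energies are electronic, at B3LYP-D3(BJ)/def2-SVP; the barrier is counted from the minimum at the reactant end of the path; each number in a solvent rests on single points at the gas-phase geometries and is set against the gas phase; 0.5 kcal/mol or less counts as about the same.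

For the acetyl shift from C8 to C9 the calculation finds a barrier of 22.9 kcal/mol in the gas phase.

For acetonitrile, the conductor-like model leaves the barrier unchanged to the tenth of a kcal/mol; SMD lowers it by 0.1 kcal/mol: both count as about the same as in the gas phase.

For toluene, the conductor-like model raises the barrier by 0.1 kcal/mol; SMD leaves it unchanged to the tenth of a kcal/mol: both count as about the same as in the gas phase.

Between the two solvents in the conductor-like model the barrier differs by 0.1 kcal/mol, which counts as about the same.

The charges are IAO charges.

The labelled atoms are the acetyl carbon C2 and the ring carbons C8, C1, C4, C5 and C9: C2-C9 forms, C2-C8 breaks, C8-C1 rises to a double bond, C5-C4 rises to a double bond, C9-C5 drops to a single bond and C4-C1 drops to a single bond.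

Signs aside, the labelled atoms bear about as much charge at the transition state as at the reactant end of the path.

In every 100 steps computed alike whose labelled atoms bear about as much charge, signs aside, at the transition state, acetonitrile in the conductor-like model lowers the barrier in 46, raises it in 18 and leaves it about the same in 36: this step belongs to the 36 with about the same barrier; in SMD acetonitrile leaves this step's barrier about the same.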